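`N#C[C:7]([CH:5]=[CH2:9])=[CH2:4].CN(C)C(=O)[CH:3]=[CH2:6]`

In all four reactions the dimethylamide group sits on C3 of the alkene `[CH2:6]=[CH:3]C(=O)N(C)C`, and one varying group sits on C7 of the diene, next to the methylene end C4. The other alkene carbon, C6, and the other diene end, C9, carry only hydrogens. The dienes are `C=CC(=C)C#N` with the cyano group, `C=CC(=C)F` with the fluoro group, `C=CC(=C)C(F)(F)F` with the trifluoromethyl group and `C=CC(=C)C` with the methyl group. The labelled change for the cyano member runs `N#C[C:7]([CH:5]=[CH2:9])=[CH2:4].CN(C)C(=O)[CH:3]=[CH2:6]>>CN(C)C(=O)[C@@H:3]1[CH2:4][C:7](C#N)=[CH:5][CH2:9][CH2:6]1`. Two bonds form, C9-C6 and C4-C3, and the reacting atoms make a ring of six atoms. In the same step C5-C7 rises to a double bond, while C9-C5, C7-C4 and C6-C3 each drop to a single bond. The varying group forms no new bond itself. Its atom C7 is bonded to both C4 and C5. As drawn, three of the groups reach C7 through a carbon atom: the cyano group, whose carbon carries a triple bond to nitrogen, the trifluoromethyl group, whose carbon carries three fluorines, and the methyl group, whose carbon carries three hydrogens. The fluoro group places its single fluorine directly on C7.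

What would this one group do to the barrier? The forecaster reasoned that the reaction would run in the normal direction and that a more electron-rich diene would react faster. The forecaster expected that the methyl group would give the lowest barrier because it would raise the diene's occupied orbital and stay small. The cyano group should lower that orbital, but it should also polarize the diene toward the pairing of C4 with C3, and that would put the cyano member second. The fluoro group was thought to polarize the diene away from that pairing, and this would put the fluoro member third. The forecaster expected that the trifluoromethyl group would bring the highest barrier because it would withdraw most strongly (a mistaken premise, since the cyano group is the stronger acceptor) with no compensating polarization and be the largest group near the forming C4-C3 bond.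

For the energies, the level is ωB97M-V/def2-TZVP//B3LYP-D3(BJ)/def2-SVP in the gas phase and the energies are given in electronic energy, unless something else is named; a barrier is counted from the separated molecules. On the sequence of the four, the blind forecast that the barriers would rise in the order the methyl member, the cyano member, the fluoro member and the trifluoromethyl member does not hold: in rising order of the barrier in electronic energy above the separated molecules at ωB97M-V/def2-TZVP//B3LYP-D3(BJ)/def2-SVP in the gas phase: the trifluoromethyl member, 13.7 kcal/mol, and the cyano member, 14.7 kcal/mol, about the same; the methyl member, 16.6 kcal/mol; the fluoro member, 17.8 kcal/mol. The calculation covers a range of 4.1 kcal/mol between the lowest and the highest value of the barrier in electronic energy above the separated molecules at ωB97M-V/def2-TZVP//B3LYP-D3(BJ)/def2-SVP in the gas phase in the series.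

The first quantity to set beside the barriers is the reaction energy. In rising order of the reaction energy in electronic energy between the separate, relaxed molecules of the two sides at ωB97M-V/def2-TZVP//B3LYP-D3(BJ)/def2-SVP in the gas phase: the trifluoromethyl member, -51.3 kcal/mol; the cyano member, -49.2 kcal/mol; the fluoro member, -48.1 kcal/mol, and the methyl member, -47.9 kcal/mol, about the same. Does the reaction energy go along with the barrier here? Among the four members, in every pair that differs in both, the lower barrier in electronic energy above the separated molecules at ωB97M-V/def2-TZVP//B3LYP-D3(BJ)/def2-SVP in the gas phase goes with the lower reaction energy between the separate, relaxed molecules of the two sides; in one further pair the barrier differs though the reaction energy does not.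

Now the C9-C6 distance at the transition state. In rising order of the length of C9-C6 at the transition state: the fluoro member, 2.08 Å, and the methyl member, 2.08 Å, about the same; the trifluoromethyl member, 2.15 Å; the cyano member, 2.19 Å. And does that distance go along with the barrier? Among the four members, in every pair that differs in both, the lower barrier in electronic energy above the separated molecules at ωB97M-V/def2-TZVP//B3LYP-D3(BJ)/def2-SVP in the gas phase goes with the longer C9-C6 distance at the transition state; in one further pair the barrier differs though that distance does not.

Turning to the two forming bonds, by bond order is meant the Wiberg bond order in the IAO basis, at B3LYP-D3(BJ)/def2-SVP. The transition state is early in all four members. Of the two new bonds, C9-C6 stands at 45% of its change in bond order at the transition state of the methyl member, while C4-C3 stands at 28% of its change in bond order. At the transition state of the methyl member, C4-C3 is less advanced than C9-C6. How evenly the two bonds change is a further quantity. The calculation assigns a synchronicity of 0.88 at the transition state of the cyano member and a synchronicity of 0.77 at the transition state of the fluoro member. Beside these stand a synchronicity of 0.82 at the transition state of the trifluoromethyl member and a synchronicity of 0.76 at the transition state of the methyl member.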